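In the nitrile oxide `Cl[C:8]#[N+:7][O-:6]` a chlorine atom sits on C8, which is triply bonded to N7; N7 carries a formal positive charge and its neighbour O6 a formal negative charge. In the ketone `C[C:3](c1ncco1)=[O:4]` the carbonyl carbon C3 bears a methyl group and an oxazole ring, attached through the ring carbon that lies between the ring nitrogen and the ring oxygen. The step as drawn is `Cl[C:8]#[N+:7][O-:6].C[C:3](c1ncco1)=[O:4]>>C[C@:3]1(c2ncco2)[O:6][N:7]=[C:8](Cl)[O:4]1`. The step drawn here, read from left to right, is a 1,3-dipolar cycloaddition of a nitrile oxide to a carbonyl group. Two bonds form: C8-O4 joins C8 to the carbonyl oxygen, and O6-C3 joins O6 to the carbonyl carbon. O4-C3 drops to a single bond, and C8-N7 is drawn double in the product. The formal charges on N7 and O6 are absent from the product `C[C@:3]1(c2ncco2)[O:6][N:7]=[C:8](Cl)[O:4]1`, whose new five-membered ring consists of C3, O6, N7, C8 and O4. C3 there carries four different groups, the methyl group, the oxazole ring, O6 and O4, and is drawn with a defined configuration. The level is B3LYP-D3(BJ)/def2-SVP throughout, and the kind of energy is electronic; as its zero a barrier has the separated molecules; nothing was optimised in a solvent model: the gas-phase geometries are kept, and the energy in such a model is computed on them as they are. In the gas phase this step's barrier is 6.8 kcal/mol; in a conductor-like polarizable continuum model of toluene it is 8.5 kcal/mol: the change of medium shifts the barrier by +1.7 kcal/mol. With 72 steps of this class counted, eight of ten shifts lie from +1.2 kcal/mol to +1.9 kcal/mol, around a median of +1.5 kcal/mol; this step belongs to those counted and lies within that span. Should a further step of the class come up, to get the barrier in the conductor-like model of toluene, add 1.5 kcal/mol to the one in the gas phase; the margin that goes with the estimate is 0.4 kcal/mol, the span's greatest distance from the median; such a margin leaves the continuum model's own error aside. For the step at hand, 6.8 kcal/mol plus 1.5 kcal/mol gives 8.3 kcal/mol; computed in the conductor-like model of toluene, the barrier is 8.5 kcal/mol; the gap, 0.2 kcal/mol, lies inside the margin; with nothing added the gap would be 1.7 kcal/mol.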